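How high is the barrier of `C[S@:6](=[O:8])[C@@:7](C)(Cc1c(F)c(F)c(F)c(F)c1F)[CH3:9]>>C[S:6][OH:8].C[C:7](Cc1c(F)c(F)c(F)c(F)c1F)=[CH2:9]`, and what does its transition state look like?

The forecaster thought that O8 would take H9 from C9 in a single cyclic transition state. The step drawn here, read from left to right, is a sulfoxide syn elimination.

Let us read the drawing slowly. C7 is a quaternary carbon, bonded to S6, to C9, to a second methyl carbon and to the methylene of a pentafluorobenzyl group. S6 carries O8 and a methyl group besides. C9 is a methyl carbon, and H9 is one of its hydrogens. Going across the arrow, the H9-O8 bond forms, while H9-C9 and C7-S6 break. The C9-C7 bond rises to a double bond, and the S6-O8 bond drops to a single bond. The two products are `CSO` and `C=C(C)Cc1c(F)c(F)c(F)c(F)c1F`.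

What would such a step cost? The forecaster reasoned that a carbon-sulfur bond at a tertiary centre would be weak. It expected the new double bond to be reasonably stabilised by its alkyl and benzyl substituents. It reasoned that the hydrogen on C9 would be unactivated and that moving it would be the costly part. The forecaster thought that the pentafluorophenyl ring would have a small effect through the saturated carbon. The forecaster concluded that these points would yield its figure for the barrier.

And what shape would the transition state have? The forecaster pictured H9 roughly midway between C9 and O8. It expected the C7-S6 bond to stretch considerably from a start that was already long. The forecaster reasoned that the H9-C9 bond would stretch as well. The forecaster inferred that the double bond would be only partly developed and that both breaking bonds would be intermediate. The forecaster concluded that the transition state would be central.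

Now let us turn to the calculation, and take the geometry before any energy. The saddle point has a single imaginary frequency of 1037i cm-1. Which atoms carry the motion of that mode? Of the stretching of the three forming and breaking bonds in the imaginary mode, H9-O8 makes up 53%; of the stretching of the three forming and breaking bonds in the imaginary mode, H9-C9 makes up 47%. Of the stretching of the three forming and breaking bonds in the imaginary mode, C7-S6 makes up 0%.

Next, take the bonds one at a time, beginning with the one that gives up the hydrogen. The optimised structure starts with H9-C9 at 1.10 Å at the reactant end of the path and then has H9-C9 at 1.32 Å at the transition state. The forecast of 1.35 Å for H9-C9 came out 0.03 Å too long, which counts as a hit.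

Move across to the sulfur. The path starts from C7-S6 at 1.91 Å at the reactant end of the path and reaches C7-S6 at 2.50 Å at the transition state. The forecast of 2.40 Å for C7-S6 came out 0.10 Å too short, which counts as a hit.

The bond that receives the hydrogen completes the set. It stands at H9-O8 at 1.29 Å and ends as H9-O8 at 0.98 Å at the product end of the path. One angle belongs to this geometry too: the saddle point has an angle H9-C9-C7-S6 of 6° at the transition state.

Lengths alone leave open how far each bond has come, so we need a second measure. By bond order is meant the Wiberg bond order in the IAO basis, by charge the IAO charge, at B3LYP-D3(BJ)/def2-SVP. The saddle point carries an H9-O8 bond order of 0.40 at the transition state and an H9-C9 bond order of 0.49. Beside these stand a C7-S6 bond order of 0.35 and a C9-C7 bond order of 1.35. Set each of the three drawn changes against its full course. H9-O8 stands at 47% of its change in bond order, H9-C9 stands at 49% of its change in bond order, and C7-S6 stands at 56% of its change in bond order. On average the three forming and breaking bonds stand at 51% of their change in bond order, and the calculation assigns a synchronicity of 0.95 at the transition state. The blind forecast that the transition state would be central holds: the saddle point is central. Along the path the bonds change in one stage, along the path H9-C9 and H9-O8 change together, and H9-C9 and H9-O8 are about equally far along at the transition state.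

Charges are best read atom by atom, each at both places on the path. Sulfur shows S6 with a charge of 1.01 e at the reactant end of the path and S6 with a charge of 0.59 e at the transition state. Its oxygen partner shows O8 with a charge of -0.87 e at the reactant end of the path and O8 with a charge of -0.69 e at the transition state. The travelling hydrogen shows H9 with a charge of 0.15 e at the reactant end of the path and H9 with a charge of 0.23 e at the transition state.

That leaves the energies, which were your opening question. Energies are given in electronic energy at ωB97M-V/def2-TZVP//B3LYP-D3(BJ)/def2-SVP in the gas phase and a barrier is counted from the minimum at the reactant end of the path, unless something else is named. The step comes with an 11.6 kcal/mol reaction energy between the minima at the two ends of the path, in electronic energy at ωB97M-V/def2-TZVP//B3LYP-D3(BJ)/def2-SVP in the gas phase. What does a surrounding continuum do to the climb? At B3LYP-D3(BJ)/def2-SVP, in electronic energy, the SMD (solvation model based on density) continuum model of acetonitrile in place of the gas phase raises the barrier, counted from the reactant at its lowest located minimum, by 1.5 kcal/mol. For the other solvent, at B3LYP-D3(BJ)/def2-SVP, in electronic energy, the SMD (solvation model based on density) continuum model of toluene in place of the gas phase moves the barrier, counted from the reactant at its lowest located minimum, by 0.4 kcal/mol: the two values count as about the same.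

Finally, here is the height of the saddle point itself, across the methods. The barrier in electronic energy above the minimum at the reactant end of the path in the gas phase, always with the saddle point and the minima on both sides as optimised at B3LYP-D3(BJ)/def2-SVP, comes to 22.3 kcal/mol at B3LYP-D3(BJ)/def2-SVP, 26.1 kcal/mol at B3LYP-D3(BJ)/6-31G(d), 29.5 kcal/mol at M06-2X/6-311+G(d,p), 30.0 kcal/mol at ωB97X-D/6-311+G(d,p) and 34.9 kcal/mol at ωB97M-V/def2-TZVP. The blind forecast of 27.0 kcal/mol for the barrier in electronic energy above the minimum at the reactant end of the path at ωB97M-V/def2-TZVP//B3LYP-D3(BJ)/def2-SVP in the gas phase came out 7.9 kcal/mol too low.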